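`[H]/[N:4]=[NH+:1]/[CH2-:5].O=[C:7](O)[NH2:6]`

Bonds to make: C5-C7 forms and N4-N6 forms. Bond to give up: C7-N6 breaks. That is my list. Now I check it against the structures.

One partner is `[H]/[N:4]=[NH+:1]/[CH2-:5]`. It is a chain of three heavy atoms. N1 sits in the middle and carries the formal positive charge. C5 is a methylene end with the formal negative charge. N4 is the other end and bears one hydrogen. The other partner is `O=[C:7](O)[NH2:6]`. Here C7 is the carbonyl carbon. It holds a hydroxyl group, the doubly bonded oxygen and the amino nitrogen N6.

The product is `O=[C:7](O)[CH2:5][NH:1][NH:4][NH2:6]`. I read it along the chain. C7 now hangs on C5. C5 is still on N1, N1 still on N4, and N4 now holds N6. So the three-atom chain has been inserted between C7 and N6. The amino group has left its carbon and ended on a nitrogen.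

I count the reacting atoms: C5, N1, N4, N6, C7. They form a ring of five atoms at the transition state.

My questions are these. Do the three bond changes go together or one after the other? Where on the path does the transition state lie? How high is the barrier?

I need conventions before I read anything. On energies, the level is B3LYP-D3(BJ)/def2-SVP in the gas phase and the energies are given in electronic energy, unless something else is named; a barrier is counted from the complex of the two partners. On bonding, the bond orders are of Wiberg's kind, in the IAO basis.

I go to the top of the path and look at all three contacts there. I want the carbon-carbon distance, the nitrogen-nitrogen distance, and the state of the old bond from C7 to its amino group. The calculation finds that at 49% of the stretch of the path in which the bonds change the electronic energy at B3LYP-D3(BJ)/def2-SVP in the gas phase is 53.7 kcal/mol above the complex of the two partners, with C5-C7 at 1.62 Å (bond order 0.80), N4-N6 at 2.17 Å (0.36), C7-N6 at 1.50 Å (0.90).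

Where is the saddle point itself? Computed, the transition state comes at 49% of the stretch of the path in which the bonds change.

Next I move on toward the product end. The thing to look at now is the amino nitrogen N6, which sits between its old partner C7 and its new partner N4. I read both distances and both bond orders side by side. On this part of the path, at 74% of the stretch of the path in which the bonds change the electronic energy at B3LYP-D3(BJ)/def2-SVP in the gas phase is 47.3 kcal/mol above the complex of the two partners, with C5-C7 at 1.56 Å (bond order 0.89), N4-N6 at 1.73 Å (0.78), C7-N6 at 1.68 Å (0.60).

Now the question of sequence. I take the two new bonds. In the calculation, along the path C5-C7 changes before N4-N6. I ask the same of the new carbon-carbon bond and the bond that has to go. Here along the path C5-C7 changes before C7-N6.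

Is there a pause somewhere between these changes? As for the shape of the path, along the path the bonds change in one stage.

What remains is the height. The path's own top gives a 53.7 kcal/mol barrier in electronic energy above the complex of the two partners at B3LYP-D3(BJ)/def2-SVP in the gas phase. On the same geometries, the second level yields a 50.2 kcal/mol barrier in electronic energy above the complex of the two partners at ωB97M-V/def2-TZVP//B3LYP-D3(BJ)/def2-SVP in the gas phase.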